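`Cc1cc(OC(C)(C)C)c[c:2]([N:3]=[N+:6]=[N-:8])[n:1]1`

Which groups stand at the reacting atoms? The molecule is built on a six-membered ring that holds one nitrogen. That nitrogen is N1, and its ring neighbour C2 carries the azide chain: N3 is bonded to C2, N6 stands in the middle, and N8 sits at the free end. N6 bears the formal positive charge and N8 the formal negative charge. N1 carries no substituent of its own. Its other ring neighbour bears a methyl group. The tert-butoxy group stands on the ring carbon opposite N1, separated from C2 by one ring carbon.

Which atom of the chain reaches which atom of the ring? The drawn step answers that: `Cc1cc(OC(C)(C)C)c[c:2]([N:3]=[N+:6]=[N-:8])[n:1]1>>Cc1cc(OC(C)(C)C)c[c:2]2[n:3][n:6][n:8][n:1]12`. N1-N8 forms. The old ring now shares N1 and C2 with a new ring that also holds N3, N6 and N8. The formal charges of the azide chain are gone from the drawn product. As drawn, from left to right, this step is an azide-tetrazole ring closure.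

How high is the saddle point between these two structures? The drawings carry no energies, and a height needs a convention. Unless something else is named, barriers are counted from the minimum at the reactant end of the path and given in electronic energy, in the gas phase, at ωB97M-V/def2-TZVP//B3LYP-D3(BJ)/def2-SVP. For this step the calculation finds a barrier that comes to 19.0 kcal/mol in electronic energy above the minimum at the reactant end of the path at ωB97M-V/def2-TZVP//B3LYP-D3(BJ)/def2-SVP in the gas phase.

Does that figure stay put when the method changes and the geometries do not? Level after level on the same structures (the saddle point and the minima on both sides, from B3LYP-D3(BJ)/def2-SVP), the barrier in electronic energy above the minimum at the reactant end of the path in the gas phase reads 19.1 kcal/mol at B3LYP-D3(BJ)/def2-SVP, 16.6 kcal/mol at B3LYP-D3(BJ)/6-31G(d), 22.5 kcal/mol at M06-2X/def2-TZVP, 19.5 kcal/mol at PBE0-D3(BJ)/def2-SVP and 19.0 kcal/mol at ωB97M-V/def2-TZVP.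

How does each of these stand against the level that produced the geometries? In one direction, with B3LYP-D3(BJ)/def2-SVP as the reference, B3LYP-D3(BJ)/6-31G(d)//B3LYP-D3(BJ)/def2-SVP gives a barrier, counted from the minimum at the reactant end of the path, that is 2.5 kcal/mol lower, in electronic energy in the gas phase. In the other direction, with B3LYP-D3(BJ)/def2-SVP as the reference, M06-2X/def2-TZVP//B3LYP-D3(BJ)/def2-SVP gives a barrier, counted from the minimum at the reactant end of the path, that is 3.4 kcal/mol higher, in electronic energy in the gas phase. For a further level, with B3LYP-D3(BJ)/def2-SVP as the reference, PBE0-D3(BJ)/def2-SVP//B3LYP-D3(BJ)/def2-SVP moves the barrier, counted from the minimum at the reactant end of the path, by no more than 0.4 kcal/mol, in electronic energy in the gas phase: the two values count as about the same.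

Where does the step lead, once the new ring stands? The step shows a reaction energy of -0.6 kcal/mol in electronic energy between the minima at the two ends of the path at B3LYP-D3(BJ)/def2-SVP in the gas phase. It also shows a reaction energy of -5.9 kcal/mol in electronic energy between the minima at the two ends of the path at ωB97M-V/def2-TZVP//B3LYP-D3(BJ)/def2-SVP in the gas phase.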